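What changes, atom by atom, when this aryl azide meets this alkene amide?

Start with the drawing, and with what sits on the atoms that react: `O=[N+]([O-])c1ccc([N:1]=[N+:6]=[N-:4])cc1.NC(=O)[CH:8]=[CH2:9]>>NC(=O)[C@@H:8]1[N:1](c2ccc([N+](=O)[O-])cc2)[N:6]=[N:4][CH2:9]1`.

As drawn, from left to right, this step is a 1,3-dipolar cycloaddition of an azide to an alkene.

In the azide `[N-:4]=[N+:6]=[N:1]c1ccc([N+](=O)[O-])cc1`, the chain of three nitrogens runs N1, N6, N4. N1 is the inner end and carries a benzene ring; across that ring, in the para position, stands a nitro group. N6, in the middle, bears a formal plus charge, and N4, the outer end, bears a formal minus charge and carries no substituent. In the alkene `[CH2:9]=[CH:8]C(N)=O`, C8 and C9 share the double bond. C8 holds one hydrogen and a carboxamide group, whose carbonyl carbon is bonded straight to C8. C9 is a methylene end with two hydrogens.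

Now the changes. N1-C8 forms, joining the aryl-bearing nitrogen to the amide-bearing carbon, and N4-C9 forms, joining the outer nitrogen to the methylene end. C8-C9 drops to a single bond, and N1-N6 drops to a single bond. The product `NC(=O)[C@H:8]1[CH2:9][N:4]=[N:6][N:1]1c1ccc([N+](=O)[O-])cc1` contains a ring of five atoms, linked in the order C8, N1, N6, N4, C9. In it, N1 has three single bonds: to the aryl ring, to N6 and to C8. C8 holds four different substituents, namely hydrogen, the amide group, N1 and C9, and the drawing fixes one configuration there. The formal charges on N6 and N4 are gone.

The structures are the gas-phase ones throughout, and a solvent model is laid on them in single-point calculations; barriers are told in electronic energy, at B3LYP-D3(BJ)/def2-SVP; each barrier stands above the separated molecules. From a conductor-like polarizable continuum model of acetonitrile to the SMD (solvation model based on density) continuum model of acetonitrile this step's barrier goes from 12.7 kcal/mol to 11.0 kcal/mol: a change of -1.7 kcal/mol. Looking at all 647 counted steps of this class, this change of model moves the barrier by -1.4 kcal/mol in the median; -1.7 kcal/mol to -1.0 kcal/mol covers eight of ten steps; this step belongs to those counted and lies at the lower edge of that span. With a further step of the class in view, its barrier in the conductor-like model of acetonitrile less 1.4 kcal/mol stands for the one in the SMD model of acetonitrile; the margin on that is 0.4 kcal/mol, the farthest that the span runs from its median; what the margin covers is the shift's spread among the counted steps, not a model's error. With this step's own numbers the rule reads 12.7 kcal/mol less 1.4 kcal/mol, or 11.3 kcal/mol; the barrier computed in the SMD model of acetonitrile is 11.0 kcal/mol; the two lie 0.3 kcal/mol apart, inside the margin; with nothing taken off the gap would be 1.7 kcal/mol. On the same geometries the more reliable ωB97M-V/def2-TZVP puts this step's gas-phase barrier 7.3 kcal/mol higher than B3LYP-D3(BJ)/def2-SVP does.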